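At the reactant end of the path no bond has started to change, and the molecule on hand is `C[C@@H:4]1[C:2](c2ccc(Cl)cc2)=[CH:3][CH2:5][S:9]1(=O)=O`. The whole step as drawn is `C[C@@H:4]1[C:2](c2ccc(Cl)cc2)=[CH:3][CH2:5][S:9]1(=O)=O>>C/[CH:4]=[C:2](/c1ccc(Cl)cc1)[CH:3]=[CH2:5].O=[S:9]=O`.

The step drawn here, read from left to right, is a cheletropic loss of sulfur dioxide from a 3-sulfolene to a diene.

What is the reactant as drawn? It is a five-membered ring of four carbons and one sulfur. Going round it, the atoms run S9, C4, C2, C3, C5 and back to S9. S9 bears two oxygens outside the ring, each drawn with a double bond. C2 and C3 are joined by the one carbon-carbon double bond of the ring.

What stands on the reacting atoms? C4 bears a methyl group and one hydrogen, and it is a stereocentre as drawn. C2 bears a para-chlorophenyl group and no hydrogen. C3 bears one hydrogen. C5 is a methylene carbon, with two hydrogens and no other group. The two carbons attached to sulfur therefore differ as drawn: C4 has the methyl group on it and the para-chlorophenyl group next to it on C2, while C5 has C3 as its neighbour, which bears only hydrogen.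

Which bonds break? There are two, C4-S9 and C5-S9. These are the two bonds that tie sulfur into the ring, so S9 departs with both of its oxygens and ends as sulfur dioxide, `O=S=O`. No bond forms between atoms that were unbonded in the reactant.

What becomes of the four carbons? They remain linked as an open chain, C4, C2, C3, C5, and the bonds along that chain change their order. C4-C2 rises to a double bond. C3-C5 rises to a double bond. C2-C3 drops to a single bond. The double bond of the reactant has thus given way to two double bonds, one on each side of it, and the product is the diene `C=C/C(=C\C)c1ccc(Cl)cc1`.

Where do the groups end up? Each stays on the carbon that bore it in the reactant. The methyl group stands on C4, at one end of the diene. The para-chlorophenyl group stands on C2, an inner carbon of the diene. C3 is the other inner carbon and still bears its hydrogen, and C5 is a methylene end.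

Counted from the minimum at the reactant end of the path, the energies are electronic, at B3LYP-D3(BJ)/def2-SVP in the gas phase; how far a bond has come is measured by the share made of its change in Wiberg bond order from end to end of the path. The step has a barrier of 23.7 kcal/mol and a reaction energy of +2.9 kcal/mol. The saddle point in numbers: C4-S9 2.16 Å (bond order 0.43) and C5-S9 2.50 Å (bond order 0.26).

At the saddle point the two breaking bonds have come 55% of their way on the mean; its class, 408 steps computed alike, has a median of 54%, with eight of ten from 50% to 58%: this step lies inside that span. Of these steps the half with a reaction energy of +1.1 kcal/mol or under has its saddle points at a median of 54%, the other half at 55%: within a point of each other: in this class the two halves do not part; this step is of the half with the higher reaction energies. Beside two other classes computed alike, from the most downhill on, each with its median reaction energy and the median of how far the bonds have come at its saddle points: a 1,3-dipolar cycloaddition of an azomethine ylide to an alkene, 258 steps: -43.0 kcal/mol, 27%; a transfer of two hydrogens from formic acid to a carbonyl group, drawn as one step, 66 steps: -17.7 kcal/mol, 42%; this step's class, 408 steps: +1.1 kcal/mol, 54%. On a next step of this step's class allow for 4 points to either side of the class's median: eight of ten or more of its steps lie within that. On the same geometries the more reliable ωB97M-V/def2-TZVP gives this step a barrier of 38.3 kcal/mol and a reaction energy of +16.1 kcal/mol. At ωB97M-V/def2-TZVP the median reaction energy for this step's class would be about +14 kcal/mol in place of +1.1 kcal/mol. At ωB97M-V/def2-TZVP the median reaction energy for the 1,3-dipolar cycloaddition of an azomethine ylide to an alkene would be about -52 kcal/mol in place of -43.0 kcal/mol.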